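The drawn structure is `[H]/N=[C:1](/NCCNS(=O)(=O)c1cccc(C)c1)[N:4]1[CH2:3][CH2:7][CH:8]([CH3:2])[CH2:5][CH2:6]1`. Starting at the far end of the drawing, a benzene ring with a methyl group carries a sulfonyl group. The sulfonyl nitrogen leads through an ethane bridge to another nitrogen, which is bonded to C1. C1 also holds an imine nitrogen bearing hydrogen, and it is bonded to N4, the ring nitrogen. From N4 the ring runs C3-C7-C8-C5-C6 and back to N4, with the methyl carbon C2 attached to C8. C3 and C6 flank N4, C7 and C5 flank C8, and C8 stands opposite N4 across the ring. This whole ring is the moving part. No bond forms or breaks: this is a piperidine ring passing out of its chair. The chair is the one in which C2 on C8 is axial. The path starts from this chair, which need not be the lower one. The geometries and energies stem from OrbMol v2 (a neural network potential). Which path does the ring take? The two minima are a chair and a twist-boat.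

The forecaster began with the methyl C2 on C8, which pressed against the axial hydrogens on C3 and C6 and lifted the starting chair. It reasoned that the methyl could swing outward in the twist-boat, and it cut the customary gap between chair and twist-boat in a saturated ring to allow for that relieved contact. It judged N4 almost flat through its link to C1, which softened the torsions around that atom and trimmed both the barrier and the end form a little. It counted the contact between the group on N4 and the hydrogens on C3 and C6 as a small net help, since twisting eased that contact while perhaps disturbing the overlap with C1. For the passage it pictured a half-chair-like stage with eclipsing along C7-C8 and C8-C5, costly in an ordinary ring but cheaper here beside the flat nitrogen and from a raised start. It set the sulfonamide tail aside as remote, with only incidental contacts to consider.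

The zero is the starting form, in gas-phase electronic energy, unless said otherwise. The path crosses a saddle point 5.1 kcal/mol above the start in electronic energy. The barrier belongs to one starting conformer. The same passage carries a free energy barrier of 5.7 kcal/mol at 298 K (Grimme's treatment of low modes). Counted from the start, the final form is 1.8 kcal/mol higher in electronic energy. In free energy at 298 K, the end minus the start is 1.8 kcal/mol. The profile also contains a return barrier of 3.3 kcal/mol in electronic energy. The geometry along the path can be followed at the ring and at its nitrogen. The ring's puckering amplitude goes from 0.56 Å in the chair to 0.62 Å at the saddle point and to 0.75 Å in the twist-boat. The sum of the three bond angles at N4 is about 345° in the chair, 359° in the transition structure and about 360° in the twist-boat. The opposite chair lies beyond this step and was not computed. A turn about C1-N4 comes with the motion. The potential imitates ωB97M-V with def2-TZVPD. The verdicts now follow, barrier first and end form after. The forecast of 9.0 kcal/mol for the barrier in electronic energy came out 3.9 kcal/mol too high. On end minus start in electronic energy the forecaster said 3.5 kcal/mol, which is 1.7 kcal/mol too high.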